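`O[C:10]([C@@H:2]1[C@H:4]([CH2:3]CC#Cc2ccccc2-c2ccccc2)[CH2:1][CH2:7][NH:9][CH2:8]1)=[O:5]`

The moving part is the saturated ring C2-C8-N9-C7-C1-C4, which holds N9 as its nitrogen: `O[C:10]([C@@H:2]1[C@H:4]([CH2:3]CC#Cc2ccccc2-c2ccccc2)[CH2:1][CH2:7][NH:9][CH2:8]1)=[O:5]`. A carboxylic acid group, C10, sits on C2, and on C4 a chain beginning at C3 runs through an alkyne to a biphenyl unit. What happens here is a piperidine ring moving out of its chair. In the chair, C10 on C2 is axial, H9 on N9 is axial and C3 on C4 is equatorial. The origin of the energies and structures is the neural network potential OrbMol v2. Whether this chair is the lower of the two was not computed.

The forecaster began from the chair and reasoned that C10 and H9 lay on the same face, which allowed a weak contact between H9 and O5 and slightly steadied the start. The crowding of the acid group against the axial hydrogen on C1 seemed mild to the forecaster, with H9 small and N9 lightly substituted. Leaving the chair, the forecaster argued, forced the ring torsions through near-eclipsed arrangements around C4-C1 or C2-C4, at the usual price for a saturated ring. The softer torsions at nitrogen took a little off that price, while the brief eclipsing of the groups on C2 and C4 and the lost contact to O5 put some back, and relief of axial crowding returned a part. For the end point the forecaster started from the usual gap between a chair and a twist-boat and trimmed it, reasoning that the acid group, moved to a pseudo-equatorial place, could still reach N9 and form a new hydrogen bond to its lone pair; that premise is probably mistaken, as a pseudo-equatorial acid group points away from N9. The long side chain, the forecaster judged, stayed well clear and counted for little.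

The calculation gives the following picture. The two minima are a chair and a twist-boat. The potential aims to copy ωB97M-V/def2-TZVPD. A turn about C10-C2 comes with the motion. At the transition state the total pucker of the ring comes to 0.59 Å; it is 0.53 Å in the chair and 0.76 Å in the twist-boat. The sum of the three bond angles at N9 is about 330° in the chair, 338° in the transition structure and about 335° in the twist-boat. Barriers count from the starting minimum, in gas-phase electronic energy. The path opens with a climb of 9.4 kcal/mol to the saddle point. The path began from a single initial conformer. On the barrier the forecaster named 10.0 kcal/mol, which is 0.6 kcal/mol too high. Counted from the start, the final form is 7.0 kcal/mol higher. The path also carries a return barrier of 2.4 kcal/mol. The guess of 5.0 kcal/mol for the end minus the start turned out 2.0 kcal/mol too low. This is the first leg of a ring inversion; the way on to the other chair was not computed.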